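`O=[CH:1][O:4]N[C:3](=O)[NH2:7]`

Which barrier belongs to the step that forms N7-C1 and C3-O4 and breaks C1-O4 and C3-N7, and what is to be allowed for on a next step of the same kind? The reaction as drawn is `O=[CH:1][O:4]N[C:3](=O)[NH2:7]>>O=[C:3]1N[O:4]1.O=[CH:1][NH2:7]`. Sorted by what happens to the bonds, this step stands with steps that start from one molecule, from two public data sets, recomputed alike, in which likewise a carbon-nitrogen bond forms, a carbon-oxygen bond forms, a carbon-nitrogen bond breaks and a carbon-oxygen bond breaks. In the steps of one class the same bonds change and the same ones share an atom; the members have at most 10 non-hydrogen atoms. The reactant `[NH2:7][C:3](=O)N[O:4][CH:1]=O` is one open chain of heavy atoms running C1, O4, an unlabelled nitrogen, C3, N7. C1 is a formyl carbon: it bears one hydrogen and a doubly bonded oxygen, and its third bond goes to O4. O4 is a single-bonded oxygen between C1 and the unlabelled nitrogen, which carries one hydrogen. C3 is a carbonyl carbon joined to that nitrogen and to N7, and N7 is an amino nitrogen with two hydrogens. At the saddle point C1, O4, C3 and N7 form a ring of four atoms. The products are two separate molecules. New in `O=[C:3]1N[O:4]1` is C3-O4, which closes a three-membered ring of C3, O4 and the nitrogen; C3 now bears O4, that nitrogen and its carbonyl oxygen. New in `[NH2:7][CH:1]=O`, formamide, is N7-C1: C1 now bears N7 in place of O4. The geometries come from B3LYP-D3(BJ)/def2-SVP; the barriers, electronic energies in the gas phase, count from the minimum at the reactant end of the path. 71.5 kcal/mol at B3LYP-D3(BJ)/def2-SVP, 68.8 kcal/mol at ωB97M-V/def2-TZVP: this step's barrier moves by -2.7 kcal/mol between the two. For that change the class's median is +1.4 kcal/mol over 107 steps computed alike; eight of ten lie between -1.9 kcal/mol and +6.9 kcal/mol; this step lies under the lower end of that span. The class moves by +1.4 kcal/mol in the median, by less than its allowance; on a single step the median may help or not; what carries over to a next step computed alike is the barrier at B3LYP-D3(BJ)/def2-SVP plus the class's median, with an allowance of 5.5 kcal/mol, as an estimate of the barrier at ωB97M-V/def2-TZVP: in the class itself that held for eight of ten or more of the steps. Taken as it is, this step's barrier at B3LYP-D3(BJ)/def2-SVP misses the one at ωB97M-V/def2-TZVP by 2.7 kcal/mol; the class's median added gives a sum of 72.9 kcal/mol, 4.1 kcal/mol away: within the allowance; here the barrier at B3LYP-D3(BJ)/def2-SVP taken as it is lies nearer than the sum; the allowance is the longer of the span's two sides from the median, so a step beyond the end nearer the median can still lie within the allowance. This step is one of the 107 steps counted.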